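Two silicon-carbon bonds change in `C[SiH:5](C)[C@@H:7]1[CH:9]=[CH:2][CH:4]=[C:3]1c1ccc(Br)cc1>>C[SiH:5](C)[C@:3]1(c2ccc(Br)cc2)[CH:7]=[CH:9][CH:2]=[CH:4]1`. Si5-C3 forms. Si5-C7 breaks. As drawn, from left to right, this step is a [1,5]-sigmatropic shift of a silyl group around a cyclopentadiene ring. The reactant is built on a five-membered carbon ring of C7, C9, C2, C4 and C3. Its one saturated ring atom is C7, which carries a hydrogen and the silicon atom Si5 and is drawn with a defined configuration. Si5 bears two methyl groups and one hydrogen, and so it is bound to four atoms in the reactant. The ring holds two double bonds, one between C9 and C2 and one between C4 and C3, and the single bond C4-C2 joins them. C9, C2 and C4 each carry one hydrogen. C3 has no hydrogen; it is an alkene carbon bearing a para-bromophenyl group, and it is a ring neighbour of C7. The para-bromophenyl ring takes no part in the bond changes as drawn. Four ring bonds change in the same step: C7-C9 rises to a double bond, C4-C2 rises to a double bond, C3-C4 drops to a single bond and C2-C9 drops to a single bond. C3 and C7 stay joined by a single bond on both sides of the arrow. The product `C[SiH:5](C)[C:3]1(c2ccc(Br)cc2)[CH:7]=[CH:9][CH:2]=[CH:4]1` is again a cyclopentadiene, with its saturated ring atom now at C3, which bears the silicon group and the para-bromophenyl group on one carbon, while C7 is an alkene carbon that keeps its hydrogen. Both barriers are electronic energies in the gas phase, counted from the reactant at its lowest located minimum, on geometries from B3LYP-D3(BJ)/def2-SVP. The barrier of this step: 17.3 kcal/mol at B3LYP-D3(BJ)/def2-SVP; 15.0 kcal/mol at ωB97M-V/def2-TZVP; the move, -2.3 kcal/mol. For that change the class's median is -1.7 kcal/mol over 212 steps computed alike; eight of ten lie between -2.6 kcal/mol and -1.3 kcal/mol; this step lies inside that span. The barrier at B3LYP-D3(BJ)/def2-SVP with the class's median added came within 0.9 kcal/mol of the barrier at ωB97M-V/def2-TZVP in eight of ten or more of these steps: allow for as much on a next step of the class. For this step the sum is 15.6 kcal/mol and the barrier at ωB97M-V/def2-TZVP 15.0 kcal/mol: 0.6 kcal/mol apart, within the allowance.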